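What can be read off the drawn structures before any energy is asked for? The diene `[CH:3]1=[CH:8]C[CH:6]=[CH:7]1` is a ring of five carbons: C8, C3, C7 and C6 carry the two double bonds, and one methylene group joins C8 to C6. The partner `O=C/[CH:4]=[CH:5]/C(F)(F)F` has a single carbon-carbon double bond, C4-C5. C4 bears the aldehyde group and C5 bears the trifluoromethyl group, on opposite sides of that double bond. With labels the whole step is `C1[CH:8]=[CH:3][CH:7]=[CH:6]1.O=C/[CH:4]=[CH:5]/C(F)(F)F>>O=C[C@H:4]1[C@H:8]2C[C@H:6]([CH:7]=[CH:3]2)[C@@H:5]1C(F)(F)F`.

Which bonds have to change? C8-C4 forms and C6-C5 forms. C8-C3 drops to a single bond, C7-C6 drops to a single bond, C4-C5 drops to a single bond, and C3-C7 rises to a double bond. At the saddle point the reacting atoms form a ring of six atoms, in the exo arrangement, with the partner that bears the aldehyde group s-cis. The saddle point and the minima on both sides were optimised at B3LYP-D3(BJ)/def2-SVP; every other level is a single point on those structures.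

How high is the barrier, and how does the number depend on the level that is asked? A convention has to be fixed before any number can be read: energies are given in electronic energy at B3LYP-D3(BJ)/def2-SVP in the gas phase, unless something else is named, and a barrier is counted from the separated molecules.

The geometry's own level yields a barrier in electronic energy above the separated molecules at B3LYP-D3(BJ)/def2-SVP in the gas phase that comes to 1.5 kcal/mol. What does the next level make of the same step? It returns a barrier in electronic energy above the separated molecules at M06-2X/6-31G(d)//B3LYP-D3(BJ)/def2-SVP in the gas phase that comes to 3.0 kcal/mol. The third level in turn has a barrier in electronic energy above the separated molecules at ωB97M-V/def2-TZVP//B3LYP-D3(BJ)/def2-SVP in the gas phase that comes to 8.5 kcal/mol.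

And what lies on the product side? The optimisation level finds a reaction energy in electronic energy between the separate, relaxed molecules of the two sides at B3LYP-D3(BJ)/def2-SVP in the gas phase that comes to -31.7 kcal/mol. Next comes a reaction energy in electronic energy between the separate, relaxed molecules of the two sides at M06-2X/6-31G(d)//B3LYP-D3(BJ)/def2-SVP in the gas phase that comes to -38.0 kcal/mol. The remaining single point has a reaction energy in electronic energy between the separate, relaxed molecules of the two sides at ωB97M-V/def2-TZVP//B3LYP-D3(BJ)/def2-SVP in the gas phase that comes to -33.8 kcal/mol.

What remains to be known is the size of each shift in the barrier against the geometry's own level. Set against B3LYP-D3(BJ)/def2-SVP, M06-2X/6-31G(d)//B3LYP-D3(BJ)/def2-SVP raises the barrier, counted from the separated molecules, by 1.5 kcal/mol, both in electronic energy in the gas phase. Set against B3LYP-D3(BJ)/def2-SVP, ωB97M-V/def2-TZVP//B3LYP-D3(BJ)/def2-SVP raises the barrier, counted from the separated molecules, by 6.9 kcal/mol, both in electronic energy in the gas phase.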